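Which bonds are made and broken in `C=[C:4](C#N)[C:9](=C)[N:2]=[O:7]>>C=[C:4](C#N)[N+:2]([O-:7])=[C:9]=C`, and how is the barrier of this step corrected?

A carbon-nitrogen bond forms, a carbon-carbon bond breaks, a carbon-nitrogen single bond becomes a double bond and a nitrogen-oxygen double bond becomes a single bond: this pattern the step shares with the other members of its class, steps that start from one molecule, all from a public data set, all recomputed at one level. Of a structure only the changing bonds, and which of them have an atom in common, decide on membership; 8 non-hydrogen atoms is the largest member's size.

C4-N2 is the bond to be made and C9-C4 the bond to be broken. The reactant is a butadiene with two methylene ends, and its two inner carbons are the reacting C4 and C9, joined by a single bond. C4 bears a cyano group and one methylene end through a double bond. C9 bears the other methylene end through a double bond, and it also bears the nitroso group, in which N2 is singly bonded to C9 and doubly bonded to O7. In the step, N2-O7 drops to a single bond and C9-N2 rises to a double bond. At the saddle point C4, C9 and N2 form a three-membered ring, with O7 outside it. New in the product is the link from N2 to the carbon that bears the cyano group. N2 now bears a formal positive charge and O7 a formal negative charge, and C9 is a cumulated carbon with double bonds to N2 and to its methylene end.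

Both barriers count from the minimum at the reactant end of the path, at B3LYP-D3(BJ)/def2-SVP in the gas phase, with geometries and harmonic frequencies of that level; in this class one molecule passes through the saddle point. To the electronic barrier is added the change in zero-point energy, the energy that a molecule's vibrations keep even at absolute zero. This step's barrier goes from 67.5 kcal/mol in electronic energy to 64.4 kcal/mol with zero-point energy: by -3.1 kcal/mol. Four in five of 31 counted steps of the class show a correction from -2.4 kcal/mol to -1.0 kcal/mol, median -1.7 kcal/mol; this step's correction lies under that range. The rule to carry over: electronic barrier less 1.7 kcal/mol gives the barrier with zero-point energy, within 0.7 kcal/mol for at least four in five counted steps. Tried on this step: 67.5 kcal/mol with 1.7 kcal/mol taken off comes to 65.8 kcal/mol; the calculation gives 64.4 kcal/mol: 1.4 kcal/mol off, outside the margin.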